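Let us put the first structure on the board: `CC(=O)[C@](C)(N)CO`, and once more with labels on the atoms that will matter, `C[C:1](=O)[C@:8](C)(N)[CH2:4][OH:9]`. We read it outward from the middle. The central carbon, a stereocentre, has four different neighbours: a methyl group, an amino group, the carbonyl carbon of an acetyl group, and a methylene carbon. That methylene carbon in turn carries a hydroxyl group. So we have a ketone, an amine and a primary alcohol gathered around one stereocentre.

What does the opening step change? In the data set's entry for it, in step 1 C1-O9 forms and C8-C1 and C4-O9 break. On the reactant side of this step the two bonds that break stand at either side of the central carbon-carbon bond, and C1-O9 is the new bond. At the saddle point the reacting atoms form a ring of four atoms.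

What does that give? Two molecules, `C=C(C)N` and `CC(=O)O`, or with labels `C[C:8](N)=[CH2:4]` and `C[C:1](=O)[OH:9]`. We read them one by one. In the one, C8 keeps its methyl and amino groups, and C8-C4 rises to a double bond: this is an enamine with a terminal methylene group. C8 has three neighbours here, and the drawing carries no stereo mark. In the other molecule, C1 keeps its methyl group and its carbonyl oxygen and now bears the hydroxyl group of O9: this is acetic acid.

How far has each of these bonds come at the saddle point? A word on our measures: the bond orders are of Wiberg's kind, in the IAO basis and the charges are IAO charges, at B3LYP-D3(BJ)/def2-SVP on the data set's geometries. The four-atom ring shows 1.71 Å for C1-O9 and 1.92 Å for C8-C1 and 1.97 Å for C4-O9 at the saddle point of step 1. In bond orders we find C1-O9 with a bond order of 0.56 and C8-C1 with a bond order of 0.47. Beside them stand C4-O9 with a bond order of 0.38 and C8-C4 with a bond order of 1.27.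

Now we want to hand these two molecules to a second entry of the data set, and that needs a word on what our labels are worth.

One atom, one label, from the first structure to the last: that is our bookkeeping. Among like atoms of a molecule the calculations do not say which one carries a label on.

The reactant side of the second step is the pair we have just drawn, acetic acid and the enamine. What changes between them? Here in step 2 C1-C4 and O9-C8 form and C1-O9 breaks. Four atoms take part, C1, C4, C8 and O9, and at this saddle point too the reacting atoms form a ring of four atoms. By its label, O9 comes into this step as the hydroxyl oxygen on C1, and C4 as the methylene end of the enamine's double bond. Set the two sides next to each other and the acid is added across that double bond: its acyl carbon C1 to C4, its hydroxyl oxygen O9 to C8.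

The product is one molecule, `CC(=O)C[C@@](C)(N)O`, with labels `C[C:1](=O)[CH2:4][C@@:8](C)(N)[OH:9]`. We read it as we read the others. C1 is a ketone carbon, bonded to its methyl group and to the methylene carbon C4. C8-C4 drops to a single bond. C8 has four neighbours: a methyl group, an amino group, C4 and the hydroxyl oxygen O9, and the drawing has a stereo mark on it. An amino group and a hydroxyl group sit on one carbon.

Which of the two new bonds has come further at this saddle point? The lengths in the ring are 1.62 Å for C1-C4 and 2.19 Å for O9-C8 and 1.71 Å for C1-O9 at the saddle point of step 2. The bond orders put C1-C4 with a bond order of 0.81 next to O9-C8 with a bond order of 0.20. The acid's own bond appears as C1-O9 with a bond order of 0.56, and the enamine's double bond as C8-C4 with a bond order of 1.07.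

For the road as a whole we let the labels speak.

From the first structure to the last, by the labels: C1-C4 and O9-C8 are there at the end and were not at the start; C8-C1 and C4-O9 were there at the start and are not at the end; C1-O9 forms and breaks again on the way.

Is there some other saddle point that ties the first drawing to the last in one step? We leave that as a question.

Now to the energies, and to begin with what kind they are, whose they are, and what the joined profile looks like.

A barrier counts from the side before its step, each molecule optimised on its own, and stands, like every energy here, at B3LYP-D3/TZVP in the gas phase; all are electronic energies, without zero-point or thermal corrections. The RGD1 data set reports no path followed from any of these saddle points at a DFT level: it tied each to its reaction by a trained classifier; the energies, at B3LYP-D3/TZVP, are the set's; the bond orders and charges, at B3LYP-D3(BJ)/def2-SVP on its geometries, are ours. The numbers do not say that a molecule would take this road: the data set holds each step as an entry of its own, and the joining is ours: one entry's product side is the next entry's reactant side, and its energies in the two entries agree within 0.05 kcal/mol. In kcal/mol, with the starting molecule at zero: step 1 climbs by 63.4 to 63.4 and ends at 3.2; step 2 climbs by 29.4 to 32.6 and ends at -8.0.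

The remaining statements read that profile at four places.

This chain ends 8.0 kcal/mol below the starting molecule. The highest point of this chain is the saddle point of step 1, 63.4 kcal/mol above the starting molecule. The largest barrier, 63.4 kcal/mol, is step 1's, and no rise to a later saddle point is larger: judged by electronic energy, step 1 is the slowest step of this chain. Step 2's barrier, 29.4 kcal/mol, is counted from the products of step 1, which lie 3.2 kcal/mol above the starting molecule: so the saddle point of step 2 lies 32.6 kcal/mol above the starting molecule.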